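Start with what is drawn: `CS(=O)(=O)[N:5]=[N+:1]=[N-:8].CC[C:7]#[C:2]C>>CC[c:7]1[n:8][n:1][n:5](S(C)(=O)=O)[c:2]1C`. The azide `CS(=O)(=O)[N:5]=[N+:1]=[N-:8]` carries a methylsulfonyl group on N5, and the alkyne `C[C:2]#[C:7]CC` carries a methyl group on C2 and an ethyl group on C7. In the second member the alkyne is `C[C:2]#[C:7]COC`, with the same methyl group on C2 and a methoxymethyl group on C7. Two new bonds form, N5-C2 and N8-C7. The product in each case is a five-membered ring of three nitrogens and two carbons. The one change sits on C7, an atom that takes a new bond, and the oxygen of the methoxymethyl group stands one carbon away from it.

The forecaster reasoned that the sulfonyl group would make the azide electron-poor. It reasoned that the barrier would then hang mainly on how well the alkyne could donate into the azide. The forecaster expected the ethyl group to help as a mild donor. It expected the oxygen of the methoxymethyl group to withdraw density and weaken that donation. The forecaster concluded that the ethyl member would have the lower barrier, and that the two would be close enough to be called the same.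

The setting, unless another is named: electronic energy, ωB97M-V/def2-TZVP//B3LYP-D3(BJ)/def2-SVP, the gas phase, with a barrier measured from the separated molecules. As to the order of the two barriers, the blind forecast that the two barriers would come out about the same does not hold: the barrier in electronic energy above the separated molecules at ωB97M-V/def2-TZVP//B3LYP-D3(BJ)/def2-SVP in the gas phase for the methoxymethyl member, 18.0 kcal/mol, is lower than that for the ethyl member, 19.1 kcal/mol. The blind forecast of 0.7 kcal/mol for the gap between the two barriers in electronic energy above the separated molecules at ωB97M-V/def2-TZVP//B3LYP-D3(BJ)/def2-SVP in the gas phase came out 0.4 kcal/mol too small. With the methoxymethyl group on C7 in place of the ethyl group, the barrier in electronic energy above the separated molecules at ωB97M-V/def2-TZVP//B3LYP-D3(BJ)/def2-SVP in the gas phase of the methoxymethyl member lies 1.1 kcal/mol below that of the ethyl member.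

The group was changed on C7. The bond to ask about is N8-C7, the new bond at that carbon, and then N5-C2 at the methyl-bearing carbon. For the ethyl group on C7, N8-C7 at the transition state of the ethyl member, 2.11 Å, is shorter than N5-C2, 2.31 Å. The methoxymethyl member comes next: N5-C2 at the transition state of the methoxymethyl member, 2.31 Å, is longer than N8-C7, 2.11 Å. The bond orders are of Wiberg's kind, in the IAO basis, at B3LYP-D3(BJ)/def2-SVP. Reading the two transition states against each other, the two members are about the same in the N5-C2 distance, the N8-C7 distance, the mean share of their change in bond order that the two forming bonds have made and the synchronicity, all at the transition state. The transition state is early in both members.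

The step ends at the ring products `CCc1nnn(S(C)(=O)=O)c1C` and `COCc1nnn(S(C)(=O)=O)c1C`. The reaction energy in electronic energy between the separate, relaxed molecules of the two sides at ωB97M-V/def2-TZVP//B3LYP-D3(BJ)/def2-SVP in the gas phase for the ethyl member, -65.3 kcal/mol, is higher than that for the methoxymethyl member, -66.8 kcal/mol. One more pair of barriers remains. The barrier in electronic energy above the separated molecules at B3LYP-D3(BJ)/def2-SVP in the gas phase for the ethyl member, 12.9 kcal/mol, is higher than that for the methoxymethyl member, 11.8 kcal/mol.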